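`C[C@:2]1(F)[CH:5]=[CH:3][O:9]1`

O9-C2, C5-C2, C3-C5, O9-C3: which of these have to be made or broken in `C[C@:2]1(F)[CH:5]=[CH:3][O:9]1>>C/[C:2](F)=[CH:5]\[CH:3]=[O:9]`? As drawn, from left to right, this step is a four-electron ring opening of a 2H-oxete. You start from a four-membered ring of O9, C2, C5 and C3, with a double bond drawn between C3 and C5. C2 is a stereocentre: it carries a methyl group and a fluorine atom beside O9 and C5, and C3 and C5 each carry one hydrogen. What has to give way? O9-C2 breaks, the one bond lost, and no bond forms between new partners. C3-C5 drops to a single bond. O9-C3 rises to a double bond, and C5-C2 rises to a double bond as well. What do you have at the end? An open chain, an aldehyde with O9 on C3, drawn with the methyl group cis to C3 across C5-C2. Barriers are heights above the reactant at its lowest located minimum; one level serves throughout, B3LYP-D3(BJ)/def2-SVP, and the energies are electronic; a solvent model enters by single points alone, on the geometries optimised in the gas phase. This step has a barrier of 19.7 kcal/mol in the gas phase and one of 19.1 kcal/mol in a conductor-like polarizable continuum model of acetonitrile: a change of -0.6 kcal/mol. Taking the 318 counted steps of the class together, this change of medium moves the barrier by -1.7 kcal/mol in the median; -2.4 kcal/mol to -0.8 kcal/mol covers eight of ten steps; this step, itself counted, lies above that span. As for a further step of this class, take 1.7 kcal/mol off the value in the gas phase, and the result estimates that step's barrier in the conductor-like model of acetonitrile, plus or minus 0.9 kcal/mol, the span's greatest distance from the median; the margin tells how well the one medium's barrier can stand in for the other's, nothing on the continuum model's accuracy; more than half of the median shift is margin here (0.9 kcal/mol of 1.7 kcal/mol): the direction carries to a further step, the size much less so. On the present step 19.7 kcal/mol less 1.7 kcal/mol comes out at 18.0 kcal/mol, while the conductor-like model of acetonitrile gives 19.1 kcal/mol, a distance of 1.1 kcal/mol, outside the margin; without the 1.7 kcal/mol of the rule the gap is 0.6 kcal/mol, the smaller of the two: here the 1.7 kcal/mol takes the estimate further off.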